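`O=[C:1]([CH:4]=[N+:8]=[N-:5])[CH2:9]CF>>[N:5]#[N:8].O=[C:1]=[CH:4][CH2:9]CF`

`N#Cc1ccc(C[CH2:9][C:1](=O)[CH:4]=[N+:8]=[N-:5])cc1>>N#Cc1ccc(C[CH2:9][CH:4]=[C:1]=O)cc1.[N:8]#[N:5]`

One class holds both reactions shown: taken from left to right as drawn, either one is a Wolff rearrangement.

Both reactions share one reacting end, and the labels stand for the same atoms in each. On the left-hand side of the fluoro member and of the 4-cyanophenyl member alike there is one molecule, a diazo ketone. Its carbonyl carbon C1 carries the oxygen, the chain carbon C9 and C4. C4 is the carbon of the diazo group, with N8 as the middle nitrogen, drawn with a positive formal charge, and N5 as the end nitrogen, drawn with a negative one. On the right-hand side there are two molecules: a nitrogen molecule made of N8 and N5, and a ketene that holds C1, C4 and C9. Read as a scheme in a notebook, the bond changes are the same for both members. C9-C4 forms. C9-C1 breaks, and C4-N8 breaks as well. C1-C4 rises to a double bond. N8-N5 is drawn as a double bond on the left-hand side and as a triple bond on the right-hand side. Both formal charges are gone. The one changed group stands on the chain carbon bonded to C9: a fluorine atom in the fluoro member, a 4-cyanophenyl ring in the 4-cyanophenyl member. On each side of either reaction, that one carbon separates the group from C9.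

The level B3LYP-D3(BJ)/def2-SVP and the gas phase are common to the four reaction energies; a reaction energy is, for both members, the difference between the separate, relaxed molecules of the two sides, left-hand side subtracted from right-hand side; reactants and products keep the structures optimised at B3LYP-D3(BJ)/def2-SVP, where their harmonic frequencies are computed as well; two reaction energies within 1.0 kcal/mol of each other are too close to call; otherwise the more negative one is named as the lower; each free energy is that of ideal gases at 1 atm and 298.15 K; two product molecules have more free motion than the one reactant had, and only the free energy counts that gain of entropy.

In electronic energy the fluoro member shows a reaction energy of -21.6 kcal/mol, the 4-cyanophenyl member one of -20.5 kcal/mol, so that the fluoro member lies 1.1 kcal/mol lower.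

Taken in free energy, the reaction energy is -34.3 kcal/mol in the fluoro member's case and -33.3 kcal/mol in the 4-cyanophenyl member's; with a difference of 1.0 kcal/mol no lower member is named.

The difference, the 4-cyanophenyl member's reaction energy less the fluoro member's, is itself a reaction energy: that of a formal exchange, the 4-cyanophenyl member's reaction run forwards and the fluoro member's run backwards.

As the kind of energy changes, the fluoro member's reaction energy shifts by -12.7 kcal/mol, the 4-cyanophenyl member's by -12.8 kcal/mol; the difference was +1.1 kcal/mol and becomes +1.0 kcal/mol: a change of 0.1 kcal/mol.

Within the class (135 counted pairs from 108 reactions), the median shift of a reaction energy is 12.5 kcal/mol in size, the median change of a difference 0.4 kcal/mol; eight in ten differences change by 0.7 kcal/mol or less; for the 63 pairs that can be ranked in electronic energy, the ranking in free energy is the same in 48, reversed in none and too close to call in 15; this pair is one of the pairs counted for the class.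

Given a further pair from this class, the difference in electronic energy is kept as the estimate in free energy, with 0.7 kcal/mol either way covering eight cases out of ten; the lower member stays the lower in 48 of 63 pairs that can be ranked; a difference changes by 0.4 kcal/mol in the median, a reaction energy on its own shifts by 12.5 kcal/mol: at least twice as much; agreement between the two settings is counted; the accuracy of the harmonic treatment is a separate matter.

The rule, applied to this pair, misses by 0.1 kcal/mol, within the 0.7 kcal/mol allowed; the fluoro member lies lower in electronic energy, while in free energy no lower member can be named.

How often such an estimate holds was counted on some computed cases of the class; for further cases it may hold less often.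

The electronic reaction energies are better taken from ωB97M-V/def2-TZVP, which on the same geometries gives -33.5 kcal/mol for the fluoro member and -31.6 kcal/mol for the 4-cyanophenyl member.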